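`[CoH:3]<-1(<-[C-:4]#[O+])(<-[C-]#[O+])(<-[P:5](C)(C)C)<-[CH:1](=[CH2:6]1)[C@H]([C@H]1C[C@@H](O)C[C@H](C1=O)OC)c1ccccc1`

A: Our organic partner is a terminal alkene, C1-C6, held side-on by Co3, and C1 also bears a carbon carrying a phenyl group and a cyclohexanone ring with hydroxy and methoxy substituents.

B: Here is the whole step, with the hydride H3 sitting on that same cobalt: `[CoH:3]<-1(<-[C-:4]#[O+])(<-[C-]#[O+])(<-[P:5](C)(C)C)<-[CH:1](=[CH2:6]1)[C@H]([C@H]1C[C@@H](O)C[C@H](C1=O)OC)c1ccccc1>>[Co:3](<-[P:5](C)(C)C)([C@@H:1]([CH3:6])[C@@H](c1ccccc1)[C@@H]1C(=O)[C@@H](C[C@H](O)C1)OC)(<-[C-]#[O+])<-[C-:4]#[O+]`.

A: What else sits on the metal?

B: In the starting complex Co3 holds trimethylphosphine and two carbon monoxide ligands.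

A: Which atoms move, then?

B: C6-H3 forms while Co3-H3 and Co3-C6 turn into an agostic contact.

A: And what do we call the event?

B: In kind, the step is an insertion of an alkene into a cobalt-hydrogen bond that gives the branched alkyl.

A: Method first, please, before we read any shape.

B: Behind the structures and energies stands OrbMol v2, which is a neural network potential; OrbMol v2 imitates ωB97M-V/def2-TZVPD, and a small network trained at this level on similar steps corrected geometries and energies alike.

A: Now for what the drawing leaves open. Which spin does the complex carry?

B: All three points were computed as singlets.

A: Does the phosphine change its place relative to the hydride on the way?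

B: At the start P5 stands beside H3 on Co3, and at the end it still stands beside H3.

A: Were other ligand arrangements tried?

B: One arrangement of the ligands was computed.

A: And did anyone test the ketone or the hydroxy group as reaction sites?

B: No other reactive group of the molecule was examined.

A: How does the alkene lie against the hydride?

B: The alkene starts turned across the bond from Co3 to H3 and has not fully lined up at the saddle point.

A: The final drawing has C6 as a methyl group on C1, and C1 on Co3. Is that the whole story at the metal?

B: The drawing omits it, but at the end H3 and C6 are still held by Co3, an agostic contact.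

A: Let us walk the three points, beginning with the atoms that leave the metal.

B: In the starting form Co3-H3 is 1.47 Å, at the top of the barrier 1.49 Å, in the final form 1.74 Å. In the starting form Co3-C6 is 2.04 Å, at the top of the barrier 2.06 Å, in the final form 2.20 Å.

A: What about the new contact on hydrogen?

B: C6-H3 passes from 1.59 Å at the top of the barrier to 1.16 Å in the final form. The angle Co3-H3-C6 measures 84° at the top of the barrier.

A: And the alkene carbons?

B: C1-C6 is 1.40 Å in the starting form, 1.42 Å at the top of the barrier and 1.50 Å in the final form. Co3-C1 passes from 2.03 Å at the top of the barrier to 1.96 Å in the final form.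

A: What do the spectator ligands on cobalt do?

B: Co3-P5 runs from 2.16 Å through 2.20 Å at the top of the barrier to 2.21 Å. Co3-C4 measures 1.78 Å at the top of the barrier, against 1.80 Å in the starting form and 1.75 Å in the final form.

A: Energies now.

B: Gas-phase electronic energy is meant, measured from the starting form. The step takes a climb of 14.8 kcal/mol to the saddle point. The barrier comes from one initial conformer.

A: Where does it finish?

B: The end lies 4.4 kcal/mol above the start.

A: What do those figures leave aside?

B: Zero-point energy is left out of the electronic energies, while a hydrogen moves in this step.

A: And the neighbours of this step in the cycle?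

B: The other steps of the cycle were not computed. The drawing fixed which carbon ends on cobalt, and the calculation did not choose it.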